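Note to self on this step, as drawn: `c1csc([C:1]#[N+:2][O-:7])c1.CC[C:5]#[C:9]C>>CC[c:5]1[c:1](-c2cccs2)[n:2][o:7][c:9]1C`. C1 carries the thiophene ring, attached through the ring carbon next to sulfur, and is bonded to N2, which is bonded to O7. N2 bears a formal positive charge and O7 a formal negative one. On the alkyne, C5 carries an ethyl group and C9 a methyl group, and neither alkyne carbon has a hydrogen. As drawn, from left to right, this step is a 1,3-dipolar cycloaddition of a nitrile oxide to an alkyne. Partner A is `[O-:7][N+:2]#[C:1]c1cccs1`, which bears C1, N2 and O7, and partner B is `C[C:9]#[C:5]CC`, which bears C5 and C9.

Two bonds form, C1-C5 and O7-C9. The ethyl-bearing C5 ends up bonded to C1, the methyl-bearing C9 to O7, and C1, N2, O7, C9 and C5 close into one five-membered ring. The thiophene ring and the two alkyl groups change no bond as drawn. Open questions: how long are the two new contacts at the saddle point, and does the path have one stage or several? Which partner hands over electrons? What does bending each partner into shape cost? How high is the barrier, and where does the step end?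

The reacting atoms form a ring of five atoms at the saddle point. The optimised structure has C1-C5 at 2.24 Å and O7-C9 at 2.33 Å at the transition state. Compare C1-C5 measuring 1.44 Å at the product end of the path and O7-C9 measuring 1.35 Å. Before going on to bonding, the convention: charges are IAO charges and bond orders are Wiberg bond orders in the IAO basis, at B3LYP-D3(BJ)/def2-SVP. How far has each forming bond come? The saddle point carries a C1-C5 bond order of 0.25 at the transition state and an O7-C9 bond order of 0.19. On average the two forming bonds stand at 19% of their change in bond order. For the bonds already in place, the same structure has an N2-O7 bond order of 1.42, a C1-N2 bond order of 2.04 and a C5-C9 bond order of 2.52. This is an early transition state, and the path runs in one stage.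

Which partner gives electrons? Partner B has given up 0.04 e of charge at the transition state, and partner A has taken up 0.04 e of charge at the transition state. On the orbital side, the gap from the HOMO of partner B to the LUMO of partner A at B3LYP-D3(BJ)/def2-SVP, 5.0 eV, is smaller than the gap from the HOMO of partner A to the LUMO of partner B at B3LYP-D3(BJ)/def2-SVP, 7.6 eV.

Now the energies. The setting, unless another is named: enthalpy, ωB97M-V/def2-TZVP//B3LYP-D3(BJ)/def2-SVP, the gas phase, with a barrier measured from the separated molecules. How high is the climb? The calculation gives a barrier that comes to 15.5 kcal/mol in enthalpy above the separated molecules at ωB97M-V/def2-TZVP//B3LYP-D3(BJ)/def2-SVP in the gas phase. And the cost of bending each partner into shape? The electronic distortion energy of partner B at B3LYP-D3(BJ)/def2-SVP in the gas phase, 7.8 kcal/mol, is smaller than that of partner A, 18.3 kcal/mol. Against that stands an electronic interaction energy of -14.7 kcal/mol between the two distorted partners at the transition state at B3LYP-D3(BJ)/def2-SVP in the gas phase. Where does the step end? It ends with a reaction energy of -80.3 kcal/mol in enthalpy between the separate, relaxed molecules of the two sides at ωB97M-V/def2-TZVP//B3LYP-D3(BJ)/def2-SVP in the gas phase.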